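`O=S1(=O)Cc2ccccc2[C:2](=[O:6])C1.[RuH2:1]<-1<-2(<-[NH:3](CC[P]2(c2ccccc2)c2ccccc2)CC[P]1(c1ccccc1)c1ccccc1)<-[C-]#[O+]`

I begin next to the metal, with the groups on Ru1, and I write the whole step down first: `O=S1(=O)Cc2ccccc2[C:2](=[O:6])C1.[RuH2:1]<-1<-2(<-[NH:3](CC[P]2(c2ccccc2)c2ccccc2)CC[P]1(c1ccccc1)c1ccccc1)<-[C-]#[O+]>>O=S1(=O)Cc2ccccc2[C@@H:2]([O-:6])C1.[RuH+:1]<-1<-2(<-[C-]#[O+])<-[NH:3](CC[P]2(c2ccccc2)c2ccccc2)CC[P]1(c1ccccc1)c1ccccc1`. The ligands of Ru1 at the start include carbon monoxide and an amine pincer with two diphenylphosphino arms. Ru1 also carries H1 and a second hydride, and N3 carries H3. An arrow in the drawing is a bond whose two electrons come from the ligand. I read that convention first, and then I turn to the partner. It is a cyclic ketone, with O6 on C2, a sulfone group in the ring and a fused benzene ring. C2 is bonded to that benzene ring on one side and to a methylene group leading to the sulfone on the other.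

The step is the shift of a hydride from a pincer complex of ruthenium to a carbonyl group, as far as the ion pair. As the drawing has it, C2-H1 forms, and Ru1-H1 breaks. In the final form the negative charge sits on O6, the positive charge sits on Ru1, and C2 is a stereocentre. Behind both energies and geometries stands a neural network potential named OrbMol v2.

Now I list my questions. Do the two molecules meet before the hydride moves? How far has H1 travelled at the saddle point? Has O6 reached H3 by then? Does H1 leave Ru1 completely? Does H3 pass to O6? What energy does the passage take, and where does the final form lie?

I take the three points in order, starting before the step. The two drawn molecules lie together as a single complex at the start. No bond lengths are given for the start and the end, as too few were checked.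

Now the middle of the path, and I follow H1 first. C2-H1 is 1.61 Å at the transition state, and at the saddle point Ru1-H1 stands at 1.77 Å. The angle Ru1-H1-C2 measures 144° in the transition state. Then I look at the other hydrogen. O6···H3 is 1.81 Å in the transition structure, and at the transition state the angle N3-H3-O6 comes to 153°. I finish this point with the bonds on either side of the moving atoms. At the transition state N3-H3 reads 1.03 Å, and at the transition state O6-C2 stands at 1.25 Å. Ru1-N3 is 2.18 Å in the transition state.

After the step, I return to my open questions. It is not drawn, but at the end H1 is still held by Ru1 as well. At the end H3 is still on N3 and holds O6, and the two ions lie together as a pair.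

Last come the energies. OrbMol v2 approximates ωB97M-V/def2-TZVPD, and a small network taught at this level on like steps corrected its electronic energies. Electronic energies contain no zero-point energy, while a hydrogen moves in this step. Barriers count from the starting form, as gas-phase electronic energy. On this scale I find a saddle point 7.5 kcal/mol above the start. A single conformer and arrangement of the partners was followed, and a lower one is not ruled out. Counted from the start, the final form is 2.8 kcal/mol higher. That leaves 4.7 kcal/mol for the reverse step.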